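`C[C:2]([CH3:10])=[C:4](C)[N-:9][N+:8]#[C:7]c1ccco1`

Which bonds have to be made and broken here? They are H10-C7 and H10-C10, and you read both off the drawing: `C[C:2]([CH3:10])=[C:4](C)[N-:9][N+:8]#[C:7]c1ccco1>>C[C:2](=[CH2:10])/[C:4](C)=[N:9]\[N:8]=[CH:7]\c1ccco1`. As drawn, from left to right, this step is a [1,6] shift of hydrogen from a methyl group, cis to the dipole on the far carbon of the vinyl group, to the nitrile carbon of an N-vinyl nitrile imine, giving an azine. This shift is one of two rival steps of this nitrile imine, and this calculation does not show it to beat the other, ring closure to a 4H-pyrazole. What do you have in the reactant? Start at C7: it carries a furan ring, bound through the ring carbon next to oxygen, and no hydrogen. C7 is triply bonded to N8, which bears the positive formal charge, and N9 beside it bears the negative one. N9 is bonded to C4, which holds a methyl group and a double bond to C2. C2 holds another methyl group and C10, the methyl carbon that carries H10. What has to change? H10-C10 breaks and H10-C7 forms, and C7 ends up with one hydrogen beside the furan ring. C10-C2 rises to a double bond, and C10 is now a methylene end. C4-N9 rises to a double bond, C2-C4 drops to a single bond, and N8-C7 is drawn double in the product. What of the charges? The product is drawn with no formal charge at all.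

Every barrier is taken from the reactant at its lowest located minimum; no structure was relaxed in a solvent model: each such model acts on the gas-phase geometries as they are; all barriers rest on electronic energies from B3LYP-D3(BJ)/def2-SVP. The barrier of this step is 23.6 kcal/mol in the gas phase, 22.9 kcal/mol in a conductor-like polarizable continuum model of acetonitrile: a change of -0.7 kcal/mol. With 99 steps of this class counted, the barrier shifts by a median of -0.7 kcal/mol, in eight of ten steps by -1.1 kcal/mol to -0.3 kcal/mol; this step is one of the counted; it lies within that span. If a further step of this class is in question, the barrier in the conductor-like model of acetonitrile is estimated as the one in the gas phase less 0.7 kcal/mol, plus or minus 0.4 kcal/mol, the span's greatest distance from the median; the margin is as wide as the shift scatters in the class and says nothing of a model's accuracy; at 0.4 kcal/mol the margin is over half of the median's 0.7 kcal/mol: the rule says which way the barrier shifts rather than how far. Put to this step, the rule gives 23.6 kcal/mol less 0.7 kcal/mol, or 22.9 kcal/mol: to the tenth the barrier computed in the conductor-like model of acetonitrile; with nothing taken off the gap would be 0.7 kcal/mol.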